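`COC(=O)[C:5]#[N+:1][N-:2]C.COC(=O)C[N:7]=[CH2:3]`

Student: How do these two molecules join into one ring, and which of the new bonds comes first?

Tutor: Let us begin with the ring of five atoms in which the bonds change: C5, N1, N2, C3 and N7. Write the reaction down and keep the labels in view: `COC(=O)[C:5]#[N+:1][N-:2]C.COC(=O)C[N:7]=[CH2:3]>>COC(=O)C[N:7]1[C:5](C(=O)OC)=[N:1][N:2](C)[CH2:3]1`. As drawn, from left to right, this step is a 1,3-dipolar cycloaddition of a nitrile imine to an imine.

Now read the left side slowly. In the first partner, C5 bears an ester group and is drawn with a triple bond to N1. N1 carries the formal positive charge, and its neighbour N2 carries the formal negative charge and a methyl group. The chain C5, N1, N2 is three atoms long, and its two ends are C5 and N2. In the second partner, N7 is drawn with a double bond to C3, a methylene end. N7 also bears a methylene group that leads on to a second ester group. This partner offers two atoms to set between the ends of the chain.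

Now the right side. C5 is bonded to N7 and N2 is bonded to C3, so two bonds form, C5-N7 and N2-C3, and the five atoms close into a ring. N7-C3 drops to a single bond. C5-N1 is drawn double in the ring, and the formal charges on N1 and N2 are gone. N2 keeps its methyl group, and C5 keeps its ester group.

Three things are open: where the transition state lies, how high it stands, and how the two new bonds share the work. Two conventions come in here. What follows is electronic energy at B3LYP-D3(BJ)/def2-SVP in the gas phase, with each barrier counted from the complex of the two partners, wherever nothing else is named. The bond orders are of Wiberg's kind, in the IAO basis.

Where does the transition state lie? The transition state lies at 18% of the stretch of the path in which the bonds change. How high does it stand? The computed path has a barrier that comes to 10.9 kcal/mol above the complex of the two partners, in electronic energy at B3LYP-D3(BJ)/def2-SVP in the gas phase. Beside it stands a barrier that comes to 14.1 kcal/mol above the complex of the two partners, in electronic energy at ωB97M-V/def2-TZVP//B3LYP-D3(BJ)/def2-SVP in the gas phase.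

Do C5-N7 and N2-C3 change together or one after the other? Along the path N2-C3 lags behind C5-N7. In the calculation, C5-N7 reaches half of its change at 31% of the stretch of the path in which the bonds change, and N2-C3 reaches half of its change at 72% of that stretch.

Let us stop on the way and look at C5 and N7, then at N2 and C3. Once 49% of the stretch of the path in which the bonds change lies behind, the electronic energy at B3LYP-D3(BJ)/def2-SVP in the gas phase has come to 11.7 kcal/mol below the complex of the two partners; C5-N7 measures 1.48 Å (bond order 0.97), N2-C3 measures 2.41 Å (0.30). Next, watch the atoms N2 and C3, where the ring closes. Once 98% of that stretch lies behind, the energy has come to -40.6 kcal/mol; C5-N7 measures 1.43 Å (bond order 1.02), N2-C3 measures 1.54 Å (0.92). The point at 98% of that stretch is not the path's end: its energy stands 8.5 kcal/mol above the minimum at the product end of the path. For the whole step, the calculation gives a reaction energy that comes to -49.1 kcal/mol between the minima at the two ends of the path, in electronic energy at B3LYP-D3(BJ)/def2-SVP in the gas phase.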